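Student: A paper quotes one barrier for this cycloaddition, so how high is that barrier at other levels of theory?

Tutor: Let us begin with the structures as drawn. One partner is `C[N-:9][N+:3]#[C:4]C(F)(F)F`. In it N9 carries a methyl group and a formal negative charge, N3 carries the formal positive charge, and C4 bears the trifluoromethyl group. The other partner is the alkyne `C[C:2]#[C:8]Br`, with a methyl group on C2 and the bromine atom on C8. The product is `C[n:9]1[n:3][c:4](C(F)(F)F)[c:8](Br)[c:2]1C`, a ring of five atoms as drawn.

Which bonds must change to get there? C4-C8 forms, and N9-C2 forms. That places the bromine-bearing carbon next to the carbon with the trifluoromethyl group, and the two methyl groups on neighbouring ring atoms. At the saddle point the reacting atoms form a ring of five atoms. The saddle point and the minima on both sides were optimised at B3LYP-D3(BJ)/def2-SVP; every other level is a single point on those geometries.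

Two questions are open. How high is the barrier at each level? What is the reaction energy at each of them?

A convention is needed here: energies are given in electronic energy at B3LYP-D3(BJ)/def2-SVP in the gas phase, unless something else is named, and a barrier is counted from the separated molecules. At the geometry's own level the approach of the two molecules costs a barrier of 6.4 kcal/mol in electronic energy above the separated molecules at B3LYP-D3(BJ)/def2-SVP in the gas phase. The next level in the series assigns the saddle point a barrier of 12.0 kcal/mol in electronic energy above the separated molecules at B3LYP/6-31G(d)//B3LYP-D3(BJ)/def2-SVP in the gas phase. Turning to another family of levels, one finds a barrier of 6.8 kcal/mol in electronic energy above the separated molecules at PBE0-D3(BJ)/def2-SVP//B3LYP-D3(BJ)/def2-SVP in the gas phase. Its companion yields a barrier of 9.4 kcal/mol in electronic energy above the separated molecules at PBE0-D3(BJ)/def2-TZVP//B3LYP-D3(BJ)/def2-SVP in the gas phase. Two levels remain, and the calculation gives a barrier of 10.8 kcal/mol in electronic energy above the separated molecules at ωB97M-V/def2-TZVP//B3LYP-D3(BJ)/def2-SVP in the gas phase. At the end of the series stands a barrier of 12.9 kcal/mol in electronic energy above the separated molecules at ωB97X-D/def2-TZVP//B3LYP-D3(BJ)/def2-SVP in the gas phase.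

Now the reaction energies, in the same order. Ring closure comes with a -118.3 kcal/mol reaction energy in electronic energy between the separate, relaxed molecules of the two sides at B3LYP-D3(BJ)/def2-SVP in the gas phase. Next in line is a -111.2 kcal/mol reaction energy in electronic energy between the separate, relaxed molecules of the two sides at B3LYP/6-31G(d)//B3LYP-D3(BJ)/def2-SVP in the gas phase. Then come a -128.7 kcal/mol reaction energy in electronic energy between the separate, relaxed molecules of the two sides at PBE0-D3(BJ)/def2-SVP//B3LYP-D3(BJ)/def2-SVP in the gas phase and a -121.2 kcal/mol reaction energy in electronic energy between the separate, relaxed molecules of the two sides at PBE0-D3(BJ)/def2-TZVP//B3LYP-D3(BJ)/def2-SVP in the gas phase. The remaining two values are a -120.6 kcal/mol reaction energy in electronic energy between the separate, relaxed molecules of the two sides at ωB97M-V/def2-TZVP//B3LYP-D3(BJ)/def2-SVP in the gas phase and a -118.2 kcal/mol reaction energy in electronic energy between the separate, relaxed molecules of the two sides at ωB97X-D/def2-TZVP//B3LYP-D3(BJ)/def2-SVP in the gas phase.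

What remains is your actual question: how far does each barrier stand from that of the geometry's own level? Going from B3LYP-D3(BJ)/def2-SVP to B3LYP/6-31G(d)//B3LYP-D3(BJ)/def2-SVP, in electronic energy in the gas phase, raises the barrier, counted from the separated molecules, by 5.5 kcal/mol. Going from B3LYP-D3(BJ)/def2-SVP to PBE0-D3(BJ)/def2-SVP//B3LYP-D3(BJ)/def2-SVP, in electronic energy in the gas phase, moves the barrier, counted from the separated molecules, by 0.3 kcal/mol, which counts as about the same. Going from B3LYP-D3(BJ)/def2-SVP to PBE0-D3(BJ)/def2-TZVP//B3LYP-D3(BJ)/def2-SVP, in electronic energy in the gas phase, raises the barrier, counted from the separated molecules, by 3.0 kcal/mol. Going from B3LYP-D3(BJ)/def2-SVP to ωB97M-V/def2-TZVP//B3LYP-D3(BJ)/def2-SVP, in electronic energy in the gas phase, raises the barrier, counted from the separated molecules, by 4.3 kcal/mol. Going from B3LYP-D3(BJ)/def2-SVP to ωB97X-D/def2-TZVP//B3LYP-D3(BJ)/def2-SVP, in electronic energy in the gas phase, raises the barrier, counted from the separated molecules, by 6.5 kcal/mol.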